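`[Pd+:1](<-[P:5](C(C)(C)C)(C(C)(C)C)C(C)(C)C)(<-[OH:2][B-:4]1([c:3]2ccc(cc2)F)OCCO1)[c:6]1nc2C(N)=NS(N(C)c2nc1-c1ccccc1)(=O)=O`

The aryl groups come first: the fluorophenyl ring sits on B4 through C3, and the fused heteroaryl group, with its phenyl substituent, sits on Pd1 through C6. Here is the step: `[Pd+:1](<-[P:5](C(C)(C)C)(C(C)(C)C)C(C)(C)C)(<-[OH:2][B-:4]1([c:3]2ccc(cc2)F)OCCO1)[c:6]1nc2C(N)=NS(N(C)c2nc1-c1ccccc1)(=O)=O>>[Pd:1](<-[OH:2][B:4]1OCCO1)([c:3]1ccc(cc1)F)(<-[P:5](C(C)(C)C)(C(C)(C)C)C(C)(C)C)[c:6]1nc2c(N(S(N=C2N)(=O)=O)C)nc1-c1ccccc1`

The drawing shows a transmetalation from a bound boronate. On the left, Pd1 holds C6, P5 and O2, while B4 holds C3, O2 and the oxygens of its own ring. The phosphine is tri-tert-butylphosphine, bound through P5. The drawing leaves it out, but C3 bridges B4 and Pd1 from the start. On the right, Pd1 holds C3, C6, P5 and O2, and B4 keeps only its oxygens. Structures and energies are those of the neural network potential OrbMol v2.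

The forecaster saw Pd1 as a cationic, three-coordinate centre with an open site, made strongly electrophilic by its very bulky phosphine and its electron-poor fused heteroaryl group. The boronate looked electron-rich, with O2 already anchoring it to the metal and C3 already touching Pd1, so the aryl group only had to slide from boron onto the metal through the ring of Pd1, O2, B4 and C3. The anionic boron pushed electron density into a moderately nucleophilic fluoroaryl group, which pointed to a modest barrier, with some cost left because C3 ended up opposite a strongly donating phosphine and the tert-butyl groups resisted a tighter coordination sphere. The step looked clearly downhill, as a strong bond between palladium and aryl carbon replaced a weak, strained bond between boron and aryl carbon, charge separation eased, and boron became a neutral, planar centre supported by its ring oxygens. Weakened donation from O2, now opposite C6, was taken to give back part of that gain. The saddle was pictured as fairly early to central, with the forming bond well on its way and the breaking bond stretched.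

Now the calculation, starting with the bonds that change. The bond Pd1-C3 is completed, and C3-B4 is lost. Pd1-C3 moves from 2.37 Å at the start to 2.14 Å at the saddle point and to 2.03 Å at the end. The forecast of 2.20 Å for the forming bond at the saddle point came out 0.06 Å too long. At the start C3-B4 is 1.64 Å, at the saddle point 1.95 Å. The guess for the breaking bond at the transition state, 1.85 Å, lay 0.10 Å too short. Around Pd1, C3 faces P5 and O2 faces C6 at the transition state.

Next comes the ring that carries the aryl group across. At the start the angle Pd1-C3-B4 is 84°, at the saddle point 76°. At the start Pd1-O2 is 2.14 Å, at the saddle point 2.19 Å. B4-O2 runs from 1.55 Å at the start to 1.46 Å at the saddle and to 1.39 Å at the end.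

Then the remaining ligands on the metal. Pd1-C6 stays at 1.97 Å throughout. Pd1-P5 runs from 2.38 Å through 2.42 Å in the transition structure to 2.50 Å.

Time for the energies. Barriers count from the first minimum, in gas-phase electronic energy, where nothing else is named. The step has to cross a 7.5 kcal/mol barrier in electronic energy. The barrier rests on a single starting conformer. The forecast of 10.0 kcal/mol for the barrier in electronic energy was 2.5 kcal/mol too high. The free-energy count gives a barrier of 6.1 kcal/mol in free energy at 298 K, low modes treated after Grimme. The second minimum sits 5.5 kcal/mol below the first in electronic energy. The guess for the end minus the start in electronic energy, -14.0 kcal/mol, ended up 8.5 kcal/mol too low. In free energy at 298 K the end lies at -7.5 kcal/mol against the start. The second minimum faces a barrier of 13.0 kcal/mol in electronic energy for the way back.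

A note on where these numbers come from. The potential aims to copy ωB97M-V with def2-TZVPD. And a reminder for the margin of these notes. This is one step of the cycle, from a complex taken as formed.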